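The question is how high the barrier of the step `O=C[C:2]1=[CH:3][CH2:1][O:7][S@@:9](=O)[CH2:6]1>>O=C[C:2]([CH:3]=[CH2:1])=[CH2:6].O=[S:9]=[O:7]` lies, and what kind of energy that figure names.

The formyl group sits on C2, and C2 carries the ring double bond to C3. C3 is joined to the methylene carbon C1, and C1 is bonded to the ring oxygen O7. O7 is bonded to the sulfur S9, which also carries a second oxygen and is joined to the methylene carbon C6. C6 links back to C2, so the ring has six members. Two bonds break, C6-S9 and C1-O7. C2-C3 drops to a single bond, while C6-C2 and C3-C1 each rise to a double bond and O7-S9 rises to a double bond.

As drawn, from left to right, this step is a retro-hetero-Diels-Alder loss of sulfur dioxide from a sultine to a diene.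

From the structures one would expect a fragile ring, since the carbon-oxygen and carbon-sulfur bonds should be weak and polar and the departing sulfur dioxide should be a very stable small species. The forecaster reasoned that the formyl group would make the diene a weaker partner for sulfur dioxide and would slightly lower the barrier. The forecaster argued that two sigma bonds would be traded for one extra pi bond plus a weak gain in sulfur-oxygen double-bond character. The forecaster expected the two fragments to lie above the reactant in electronic energy, with the formyl group stabilising the diene and trimming that gap.

For the energies that follow, unless something else is named, an energy here is an electronic energy at ωB97M-V/def2-TZVP on geometries from B3LYP-D3(BJ)/def2-SVP in the gas phase, and a barrier is counted from the reactant at its lowest located minimum. At the saddle point of this endo path the reacting atoms form a ring of six atoms. The calculation arrives at a barrier in electronic energy above the reactant at its lowest located minimum at ωB97M-V/def2-TZVP//B3LYP-D3(BJ)/def2-SVP in the gas phase that comes to 29.1 kcal/mol. On the height of the climb, the blind forecast of 22.0 kcal/mol for the barrier in electronic energy above the reactant at its lowest located minimum at ωB97M-V/def2-TZVP//B3LYP-D3(BJ)/def2-SVP in the gas phase lies 7.1 kcal/mol under the calculated value.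

Zero-point vibrations come in next, giving a barrier in electronic energy with zero-point energy above the reactant at its lowest located minimum at ωB97M-V/def2-TZVP//B3LYP-D3(BJ)/def2-SVP in the gas phase that comes to 27.1 kcal/mol. The enthalpy scale shows a barrier in enthalpy above the reactant at its lowest located minimum at ωB97M-V/def2-TZVP//B3LYP-D3(BJ)/def2-SVP in the gas phase that comes to 27.3 kcal/mol. The free-energy scale opens with a barrier in free energy (harmonic, 1 atm) above the reactant at its lowest located minimum at ωB97M-V/def2-TZVP//B3LYP-D3(BJ)/def2-SVP in the gas phase that comes to 26.8 kcal/mol. Going from electronic energy to free energy (harmonic, 1 atm) at B3LYP-D3(BJ)/def2-SVP in the gas phase lowers the barrier, counted from the reactant at its lowest located minimum, by 2.3 kcal/mol.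

The treatment of low modes after Grimme places each vibration's entropy between that of a harmonic oscillator and that of a free rotor, and the softer the vibration, the nearer it comes to the rotor, while zero-point energy and enthalpy stay harmonic. That treatment yields a barrier in free energy (low modes after Grimme, 1 atm) above the reactant at its lowest located minimum at ωB97M-V/def2-TZVP//B3LYP-D3(BJ)/def2-SVP in the gas phase that comes to 26.8 kcal/mol. A change of standard state gives a barrier in free energy (harmonic, 1 M) above the reactant at its lowest located minimum at ωB97M-V/def2-TZVP//B3LYP-D3(BJ)/def2-SVP in the gas phase that comes to 26.8 kcal/mol and a barrier in free energy (low modes after Grimme, 1 M) above the reactant at its lowest located minimum at ωB97M-V/def2-TZVP//B3LYP-D3(BJ)/def2-SVP in the gas phase that comes to 26.8 kcal/mol.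

The count has a second starting point, and there the path shows a barrier in electronic energy above the minimum at the reactant end of the path at ωB97M-V/def2-TZVP//B3LYP-D3(BJ)/def2-SVP in the gas phase that comes to 29.1 kcal/mol.

The step ends with a 10.9 kcal/mol reaction energy in electronic energy between the minima at the two ends of the path at ωB97M-V/def2-TZVP//B3LYP-D3(BJ)/def2-SVP in the gas phase. The same path also has a 14.2 kcal/mol reaction energy in electronic energy between the minima at the two ends of the path at B3LYP-D3(BJ)/def2-SVP in the gas phase. The fragments come to a 12.6 kcal/mol reaction energy in electronic energy between the separate, relaxed molecules of the two sides at ωB97M-V/def2-TZVP//B3LYP-D3(BJ)/def2-SVP in the gas phase. The blind forecast of 7.0 kcal/mol for the reaction energy in electronic energy between the separate, relaxed molecules of the two sides at ωB97M-V/def2-TZVP//B3LYP-D3(BJ)/def2-SVP in the gas phase lies 5.6 kcal/mol under the calculated value.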